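Which bonds have to be made and which broken in `c1coc([C:1]([CH:2]=[CH2:5])=[O:9])c1.C1[CH:4]=[CH:8]1>>c1coc([C:1]2=[CH:2][CH2:5][C@H:4]3C[C@H:8]3[O:9]2)c1`? As drawn, from left to right, this step is a hetero-Diels-Alder reaction of a heterodiene with an alkene. Two bonds have to be made, C5-C4 and O9-C8, and no atom leaves either molecule. Nothing is broken outright; the other changes are changes of bond order. One molecule, `[CH2:5]=[CH:2][C:1](=[O:9])c1ccco1`, is a ketone with two groups on the carbonyl carbon C1: a furan ring, attached through the ring carbon next to the furan oxygen, and a vinyl group. The four atoms that react run in a chain, C5, C2, C1, O9. C5 is the methylene end of the vinyl group, C2 carries one hydrogen, C1 carries the furan, and O9 is the carbonyl oxygen. The other molecule, `[CH:8]1=[CH:4]C1`, is cyclopropene, a three-membered ring with a methylene carbon and the double bond C4-C8, each of whose carbons carries one hydrogen. That methylene carbon stays a bystander, as does the furan ring. C5-C2 drops to a single bond, C1-O9 drops to a single bond and C4-C8 drops to a single bond, while C2-C1 rises to a double bond. In the product, `[CH:2]1=[C:1](c2ccco2)[O:9][C@@H:8]2C[C@@H:4]2[CH2:5]1`, a new six-membered ring holds O9 and five carbons, fused at C4-C8 to the surviving three-membered ring. The double bond of that ring lies between C2 and C1, with the furan still on C1, now beside the ring oxygen O9; C5 is a methylene between C2 and C4, and C8 now bears oxygen. Geometries from B3LYP-D3(BJ)/def2-SVP; on them electronic energies in the gas phase, barriers from the separated molecules. -7.3 kcal/mol: by so much this step's barrier moves from B3LYP/def2-SVP, 12.7 kcal/mol, to B3LYP-D3(BJ)/def2-SVP, 5.4 kcal/mol. For that change the class's median is -7.4 kcal/mol over 153 steps computed alike; eight of ten lie between -8.5 kcal/mol and -6.5 kcal/mol; this step lies inside that span. The barrier at B3LYP/def2-SVP with the class's median added came within 1.1 kcal/mol of the barrier at B3LYP-D3(BJ)/def2-SVP in eight of ten or more of these steps: allow for as much on a next step of the class. For this step the sum is 5.3 kcal/mol and the barrier at B3LYP-D3(BJ)/def2-SVP 5.4 kcal/mol: 0.1 kcal/mol apart, within the allowance.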